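`Clc1ccccc1[CH2:6][C:4]Cl`

A chlorine atom sits directly on the carbene carbon C4 of `Clc1ccccc1[CH2:6][C:4]Cl`, and the adjacent carbon C6 bears a benzene ring with a second chlorine atom at its ortho position; the product side is `Clc1ccccc1/[CH:6]=[CH:4]/Cl`. The step drawn here, read from left to right, is a 1,2-shift of hydrogen in a singlet carbene. The reactant is a neutral chlorocarbene: C4 has no hydrogen and is drawn with two bonds, and C6 is a benzylic methylene carbon, with H6 as one of its two hydrogens. The product is a styrene that carries one chlorine on the ring and the other on the end carbon of the vinyl group, and it is an isomer of the reactant, with one molecule on each side. On the product side the former H6 is bonded to C4: the new bond H6-C4 forms. The bond H6-C6 breaks, leaving C6 with one hydrogen. C6-C4, drawn single in the reactant, rises to a double bond. The drawing places the ring on C6 and the chlorine on C4 trans across that double bond. The level is B3LYP-D3(BJ)/def2-SVP in the gas phase, for geometries and harmonic frequencies too; throughout this class one molecule becomes another; both reaction energies are taken between the reactant and the product, each at its lowest located minimum, the reactant side's energy being taken off the product side's; 298.15 K, every species an ideal gas at 1 atm. For this step the calculation gives a reaction energy of -62.5 kcal/mol in electronic energy and of -60.6 kcal/mol in free energy: its correction is +1.9 kcal/mol. The entropy term alone comes to +0.5 kcal/mol: as many molecules leave as entered, and what changes is mostly vibration; the rest of the correction, +1.4 kcal/mol, is zero-point energy and thermal enthalpy. For the 14,077 computed steps of whatever class in which one molecule becomes another, the largest with 26 non-hydrogen atoms, the median of the corrections is 0.0 kcal/mol and four in five fall between -1.7 kcal/mol and +2.8 kcal/mol; without a class to go by, the estimate is the electronic reaction energy itself, give or take 2.8 kcal/mol. Among 117 counted steps of this class the median correction is +1.7 kcal/mol; +0.3 kcal/mol to +2.8 kcal/mol holds four in five; this step lies inside that range. The class's rule gives a further step's reaction energy in free energy as its electronic reaction energy plus 1.7 kcal/mol, give or take 1.4 kcal/mol, that range's farthest reach from its median; it is the correction's spread that the margin measures: how accurate the reaction energy is at this level is another matter. On this step the coarser rule adds nothing: -62.5 kcal/mol against -60.6 kcal/mol computed, 1.9 kcal/mol apart, inside the coarser rule's margin of 2.8 kcal/mol. The class's rule on this step: -62.5 kcal/mol plus 1.7 kcal/mol gives -60.8 kcal/mol, 0.2 kcal/mol from the computed -60.6 kcal/mol, inside the class's margin of 1.4 kcal/mol; on this step the class's rule is the closer of the two.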